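`CCC(=O)[C:5]#[N+:8][S-:7].c1coc([CH:9]=[O:3])n1`

Two bonds have to be made in this step, C5-O3 and S7-C9, and the reaction as drawn is `CCC(=O)[C:5]#[N+:8][S-:7].c1coc([CH:9]=[O:3])n1>>CCC(=O)[C:5]1=[N:8][S:7][C@@H:9](c2ncco2)[O:3]1`. As drawn, from left to right, this step is a 1,3-dipolar cycloaddition of a nitrile sulfide to a carbonyl group. No bond has to break outright. C5-N8, drawn triple on the left, is drawn double on the right, and O3-C9 drops to a single bond.

Take the partners in turn. One of them, `CCC(=O)[C:5]#[N+:8][S-:7]`, is a short chain of three atoms, C5, N8 and S7, with a formal plus charge on N8 and a formal minus charge on S7. C5 also carries a propanoyl group, and that group is drawn the same on both sides of the arrow. The other partner, `[O:3]=[CH:9]c1ncco1`, is an aldehyde on an oxazole ring, with C9 as the aldehyde carbon and O3 as its oxygen. Reading the labels across the arrow, the carbon end of the chain, C5, meets O3, and the sulfur end, S7, meets C9.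

The product, `CCC(=O)[C:5]1=[N:8][S:7][C@@H:9](c2ncco2)[O:3]1`, holds a new five-membered ring. On the right, C9 keeps its hydrogen and its oxazole ring and is a stereocentre as drawn. Both formal charges of the chain are gone there.

The drawing leaves open how high the climb is and where its top lies. For those answers we turn to the calculation. Throughout, unless something else is named, barriers are counted from the complex of the two partners and given in electronic energy, in the gas phase, at B3LYP-D3(BJ)/def2-SVP. Also, by bond order is meant the Wiberg bond order in the IAO basis, by charge the IAO charge. The path has a single stage.

Look at the atoms of the two new bonds, C5-O3 and S7-C9. 1% of the way along the stretch of the path in which the bonds change, the electronic energy at B3LYP-D3(BJ)/def2-SVP in the gas phase lies 2.4 kcal/mol above the complex of the two partners; C5-O3 measures 2.50 Å (bond order 0.04), S7-C9 measures 2.94 Å (0.09).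

Where does the transition state lie? 47% of the stretch of the path in which the bonds change lies before the transition state. For the bonds at that top, at the transition state the two forming bonds stand, on average, at 34% of their change in bond order; under 40% counts as early and over 60% as late, so it is early; the per cent of the stretch measures something else, the place on the way.

How high is the climb? The calculation gives a 9.5 kcal/mol barrier above the complex of the two partners, in electronic energy at B3LYP-D3(BJ)/def2-SVP in the gas phase. Beside it stands a 10.3 kcal/mol barrier above the complex of the two partners, in electronic energy at ωB97M-V/def2-TZVP//B3LYP-D3(BJ)/def2-SVP in the gas phase.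

Look again at C5-O3 and S7-C9, and at the energy there. 75% of the way along the stretch of the path in which the bonds change, the electronic energy at B3LYP-D3(BJ)/def2-SVP in the gas phase lies 1.7 kcal/mol below the complex of the two partners; C5-O3 measures 1.52 Å (bond order 0.83), S7-C9 measures 2.36 Å (0.62).

The point at 75% of that stretch is not the path's end: its energy stands 17.0 kcal/mol above the minimum at the product end of the path. The step as a whole comes with a reaction energy that comes to -18.7 kcal/mol between the minima at the two ends of the path, in electronic energy at B3LYP-D3(BJ)/def2-SVP in the gas phase. For steps of this kind the more reliable ωB97M-V/def2-TZVP puts the reaction energy about 13 kcal/mol lower than B3LYP-D3(BJ)/def2-SVP does, which would make it about -32 kcal/mol for this step.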